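Two heavily substituted carbons stand side by side in `CC1(O)C[C:5](C)(O)[C:6]1(N)[OH:8]>>CC(O)(C[CH:5](C)O)[C:6](N)=[O:8]`: C6 carries an amino group and the hydroxyl group O8-H8, and its neighbour C5 carries a methyl group and a hydroxyl group of its own. What is called its class here: steps of two public data sets, computed anew, whose bonds form, break and change in order between the same elements and in the same pattern as this one's.

The reactant `CC1(O)C[C:5](C)(O)[C:6]1(N)[OH:8]` is a cyclobutane. Its ring runs from C5 to C6, on to a third carbon that bears a methyl group and a hydroxyl group, then to a methylene carbon that closes the ring back to C5. Neither C5 nor C6 bears a hydrogen atom, and H8 sits on O8. The ring bond C5-C6 breaks, and this is the one carbon-carbon bond that changes. The bond O8-H8 breaks as well, and C5-H8 forms, so H8 moves from oxygen to carbon in the same step. The carbon-oxygen bond C6-O8 rises to a double bond. The bond from C6 to the third ring carbon stays in place, as do the amino group, both methyl groups and the hydroxyl groups on C5 and on the third ring carbon. At the saddle point, C5, C6, O8 and H8 make up a ring of four atoms. The product `C[CH:5](O)CC(C)(O)[C:6](N)=[O:8]` is an open chain with a primary amide at one end: C6 now bears the amino group and the double bond to O8, and C5 has become a carbinol carbon that bears the former H8, with the methylene carbon linking it to the carbon next to the amide.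

Electronic energies in the gas phase, barriers from the minimum at the reactant end of the path; both levels on geometries from B3LYP-D3(BJ)/def2-SVP. At B3LYP/def2-SVP this step's barrier is 54.4 kcal/mol, at B3LYP-D3(BJ)/def2-SVP 54.5 kcal/mol: a move by +0.1 kcal/mol. That move has a median of 0.0 kcal/mol in its class (194 steps computed alike) and runs from -0.4 kcal/mol to +0.4 kcal/mol in eight of ten: this step lies inside that span. The class's median move, 0.0 kcal/mol, is small: what counts on a next step of this class computed alike is the allowance: the barrier at B3LYP/def2-SVP with the median added came within 0.4 kcal/mol of the barrier at B3LYP-D3(BJ)/def2-SVP in eight of ten or more of these steps. For this step the sum is 54.4 kcal/mol and the barrier at B3LYP-D3(BJ)/def2-SVP 54.5 kcal/mol: 0.1 kcal/mol apart, within the allowance; with nothing added the two barriers lie 0.1 kcal/mol apart; this step is itself among the 194 steps counted.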